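`N[C:9](=O)[N@H+:6](O)[O-:5]`

Bonds to keep straight: C9-O5 forms and N6-C9 breaks. Nothing else changes in the drawing, and N6-O5 stays a single line on both sides.

The starting structure is `N[C:9](=O)[N@H+:6](O)[O-:5]`. N6 carries four things: a hydrogen, a hydroxyl group, the oxide oxygen O5 and the carbonyl carbon C9. It holds the formal positive charge, and O5 holds the negative one. C9 is also bonded to an amino group and doubly bonded to its own oxygen. In the product `N[C:9](=O)[O:5][NH:6]O` the carbamoyl group hangs on O5, N6 is neutral with its hydrogen and hydroxyl group, and both formal charges are gone. So the carbamoyl carbon moves from N6 to the neighbouring O5, a shift between two atoms that are bonded to each other. At the saddle point the reacting atoms C9, N6 and O5 form a ring of three atoms.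

Questions for myself: how high is the climb for this shift, and how far does the number move when the level changes while the structures stay as optimised?

Convention for everything below: the level is B3LYP-D3(BJ)/def2-SVP in the gas phase and the energies are given in electronic energy, unless something else is named; a barrier is counted from the minimum at the reactant end of the path.

For the climb, the calculation gives a barrier of 23.5 kcal/mol in electronic energy above the minimum at the reactant end of the path at B3LYP-D3(BJ)/def2-SVP in the gas phase. Between the two ends it gives a reaction energy in electronic energy between the minima at the two ends of the path at B3LYP-D3(BJ)/def2-SVP in the gas phase that comes to -18.5 kcal/mol.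

Next, the same functional and basis set with the dispersion term left off. The calculation then gives a barrier of 23.1 kcal/mol in electronic energy above the minimum at the reactant end of the path at B3LYP/def2-SVP//B3LYP-D3(BJ)/def2-SVP in the gas phase. As for that term, at B3LYP-D3(BJ)/def2-SVP, in electronic energy, the D3(BJ) dispersion term moves the barrier, counted from the minimum at the reactant end of the path, by 0.4 kcal/mol, which counts as about the same. The energy balance here appears as a reaction energy in electronic energy between the minima at the two ends of the path at B3LYP/def2-SVP//B3LYP-D3(BJ)/def2-SVP in the gas phase that comes to -19.3 kcal/mol.

Then the remaining level. The calculation gives a barrier of 21.0 kcal/mol in electronic energy above the minimum at the reactant end of the path at ωB97M-V/def2-TZVP//B3LYP-D3(BJ)/def2-SVP in the gas phase. For the two ends it gives a reaction energy in electronic energy between the minima at the two ends of the path at ωB97M-V/def2-TZVP//B3LYP-D3(BJ)/def2-SVP in the gas phase that comes to -19.5 kcal/mol. Set against the geometry's own level, in electronic energy in the gas phase, the change from B3LYP-D3(BJ)/def2-SVP to ωB97M-V/def2-TZVP//B3LYP-D3(BJ)/def2-SVP lowers the barrier, counted from the minimum at the reactant end of the path, by 2.6 kcal/mol.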